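`c1cncc([C:5]2=[CH:2][C@@H:9]3O[C@H:4]2[CH:7]=[CH:3]3)c1`

C4-C5 and C9-C2 have to break in `c1cncc([C:5]2=[CH:2][C@@H:9]3O[C@H:4]2[CH:7]=[CH:3]3)c1>>o1[cH:4][cH:7][cH:3][cH:9]1.c1cncc([C:5]#[CH:2])c1`. As drawn, from left to right, this step is a retro-Diels-Alder loss of an alkyne from a 7-oxanorbornadiene to a furan. What has to be made, then? No pair of atoms that stands apart in the reactant ends up bonded; what you make here is bond order between atoms already joined. Start with the reactant. Its six-membered carbon ring runs C5, C2, C9, C3, C7, C4 and back to C5, and one oxygen bridges C4 and C9, so each of these two atoms bears that oxygen and one hydrogen. Two double bonds stand in the ring, C2-C5 and C7-C3. What sits on them? C2 bears one hydrogen. C5 bears no hydrogen; it carries the pyridine ring, joined through the carbon beta to the ring nitrogen. C7 and C3 each bear one hydrogen. Which atoms lose a partner? C4 parts from C5 and C9 parts from C2, and that cuts the molecule in two. What do the two fragments look like? C4-C7 rises to a double bond and C3-C9 rises to a double bond, while C7-C3 drops to a single bond: the oxygen, C4, C7, C3 and C9 now form a furan ring, with one hydrogen on each of its four carbons. C2-C5 rises to a triple bond in the second molecule, an alkyne with the pyridine ring on C5 and one hydrogen on C2. Electronic energies in the gas phase, barriers from the reactant at its lowest located minimum; both levels on geometries from B3LYP-D3(BJ)/def2-SVP. +4.1 kcal/mol: by so much this step's barrier moves from M06-2X/def2-TZVP, 37.8 kcal/mol, to ωB97M-V/def2-TZVP, 41.9 kcal/mol. In its class, 193 steps computed alike, the same change comes to +3.8 kcal/mol in the median and to between +3.3 kcal/mol and +4.4 kcal/mol in eight of ten: this step lies inside that span. The barrier at M06-2X/def2-TZVP with the class's median added came within 0.6 kcal/mol of the barrier at ωB97M-V/def2-TZVP in eight of ten or more of these steps: allow for as much on a next step of the class. For this step too the sum came within the allowance: 41.6 kcal/mol, 0.3 kcal/mol from its barrier at ωB97M-V/def2-TZVP; without the median added the miss is 4.1 kcal/mol; this step is itself among the 193 steps counted.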